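The forecaster could see the structures, the bonds that were to change, the level and the medium, and it could see no number from the calculation. The step as drawn is `[CH:7]#[N+:5][CH2-:8].C[C:2]#[C:9]c1ccc(F)cc1>>C[C:2]1=[C:9](c2ccc(F)cc2)[CH2:8][N:5]=[CH:7]1`. The step drawn here, read from left to right, is a 1,3-dipolar cycloaddition of a nitrile ylide to an alkyne. Partner A is `[CH:7]#[N+:5][CH2-:8]`, which bears N5, C7 and C8, and partner B is `C[C:2]#[C:9]c1ccc(F)cc1`, which bears C2 and C9.

Read the drawing atom by atom, the way you would read a scheme before setting up a reaction. In partner A the nitrogen N5 sits between two carbons and bears the formal positive charge. C7 carries one hydrogen and is joined to N5 by the triple bond, and C8 is the methylene end with the formal negative charge. In partner B the triple bond joins C2, which carries the methyl group, to C9, which carries the fluorine-bearing aryl ring. Two bonds form, C7-C2 and C8-C9. They close a five-membered ring made of C2, C9, C8, N5 and C7, and C2-C9 and N5-C7 each drop to a double bond. C8 keeps its two hydrogens and C7 keeps its one. The fluorine stays where it is on the aryl ring and takes no part in the bonds that change.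

The forecaster pictured a dipole giving electrons to the alkyne. It expected the aryl and methyl groups to leave that alkyne a weak acceptor. It reasoned that the barrier would be the sum of two parts: the electronic cost for a reactive dipole and the free-energy cost of bringing two molecules together. The forecaster reasoned that a strongly exothermic closure of two new bonds would put the transition state early, with both forming bonds still long. The forecaster thought, probably mistakenly, that C8 would be the nucleophilic end of the dipole, with the largest share of the occupied orbital; in a simple nitrile ylide that end is usually the nitrile carbon, here C7. It concluded that C8 should lead. C8-C9 should then be the shorter forming bond at the transition state, and C7-C2 should lag behind it.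

Start with the geometry, the part a chemist can picture best. The path runs in one stage. The optimised saddle point has a C7-C2 distance of 2.35 Å at the transition state. The forecast of 2.50 Å for C7-C2 came out 0.15 Å too long, which counts as a hit. On the methylene side, the calculation has a C8-C9 distance of 2.51 Å. The forecast of 2.22 Å for C8-C9 came out 0.29 Å too short. Side by side, C8-C9 at the transition state, 2.51 Å, is longer than C7-C2, 2.35 Å. The guess that C8-C9 would be the shorter forming bond does not hold. For scale, the finished ring has a C7-C2 distance of 1.47 Å at the product end of the path and a C8-C9 distance of 1.51 Å.

Next, how far have the bonds come? Charges are IAO charges and bond orders are Wiberg bond orders in the IAO basis, at B3LYP-D3(BJ)/def2-SVP. The two new bonds show C7-C2 with a bond order of 0.25 at the transition state and C8-C9 with a bond order of 0.19. Inside the partners, the calculation has C2-C9 with a bond order of 2.50 and N5-C8 with a bond order of 1.49. C7-C2 has made 22% of its change in bond order, and C8-C9 has made 19% of its change in bond order. On average the two forming bonds stand at 20% of their change in bond order. The blind forecast that the transition state would be early holds: this is an early transition state.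

Then comes the charge between the two molecules. At this point partner A has given up 0.12 e of charge at the transition state, and partner B has taken up 0.12 e of charge at the transition state. On the orbital side, the gap from the HOMO of partner B to the LUMO of partner A at B3LYP-D3(BJ)/def2-SVP, 5.8 eV, is larger than the gap from the HOMO of partner A to the LUMO of partner B at B3LYP-D3(BJ)/def2-SVP, 4.9 eV.

What remains is the energy. For the energies from here on, the level is ωB97M-V/def2-TZVP//B3LYP-D3(BJ)/def2-SVP in the gas phase and the energies are given in free energy (harmonic, 1 M), unless something else is named; a barrier is counted from the separated molecules. Split into the cost of distorting each partner and the contact between them, the 10.9 kcal/mol of electronic energy to distort partner A, the 8.7 kcal/mol of electronic energy to distort partner B and the electronic interaction energy of -11.1 kcal/mol between them add up to the barrier of 8.5 kcal/mol in electronic energy above the separated molecules at B3LYP-D3(BJ)/def2-SVP in the gas phase. Over the whole step, the calculation has a reaction energy of -74.5 kcal/mol in free energy (harmonic, 1 M) between the separate, relaxed molecules of the two sides at ωB97M-V/def2-TZVP//B3LYP-D3(BJ)/def2-SVP in the gas phase. The climb in free energy comes out as a 22.6 kcal/mol barrier in free energy (harmonic, 1 M) above the separated molecules at ωB97M-V/def2-TZVP//B3LYP-D3(BJ)/def2-SVP in the gas phase. The blind forecast of 22.0 kcal/mol for the barrier in free energy (harmonic, 1 M) above the separated molecules at ωB97M-V/def2-TZVP//B3LYP-D3(BJ)/def2-SVP in the gas phase came out 0.6 kcal/mol too low, which counts as a hit.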